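`CC[C:6]#[C:5][CH2:2][O:3][S:4]CC(=O)OC`

An ethyl group sits on the alkyne carbon C6, the methylene carbon C2 stands between the alkyne carbon C5 and O3, and O3 is bonded to S4, which carries a methylene group bearing the methyl ester: `CC[C:6]#[C:5][CH2:2][O:3][S:4]CC(=O)OC>>CC[C:6](=[C:5]=[CH2:2])[S@@:4](CC(=O)OC)=[O:3]`. The ethyl group stays on C6 and the ester arm stays on S4 from one side of the drawing to the other.

The step drawn here, read from left to right, is a [2,3]-sigmatropic rearrangement of a propargylic sulfenate to an allenyl sulfoxide.

As drawn, C6-S4 forms and C2-O3 breaks. C5-C2 rises to a double bond, O3-S4 rises to a double bond, and C6-C5 drops from a triple to a double bond. At the transition state the reacting atoms form a ring of five atoms.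

The forecaster pictured this reorganisation as a single smooth stage, with one transition state and no intermediate. The forecaster thought that the sulfoxide bond and the new carbon-sulfur bond should outweigh the two single bonds to oxygen that are given up. The step should then be clearly exothermic, and the forecaster concluded that the transition state would be early. The forecaster judged sulfur to be soft and the alkyne electron-rich, so it expected C6-S4 to change before C2-O3. The forecaster guessed a figure for the barrier from the class of the rearrangement.

Now the path itself. Energies are given in electronic energy at B3LYP-D3(BJ)/def2-SVP in the gas phase, unless something else is named, and a barrier is counted from the minimum at the reactant end of the path. The charges are IAO charges and the bond orders are of Wiberg's kind, in the IAO basis.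

The bonds to look at on the climb are C6-S4 and C2-O3. 24% into the stretch of the path in which the bonds change, the electronic energy at B3LYP-D3(BJ)/def2-SVP in the gas phase stands at 16.9 kcal/mol above the minimum at the reactant end of the path; C6-S4 is 2.53 Å long (bond order 0.18), C2-O3 is 1.72 Å long (0.67).

Where does the transition state lie? The transition state lies at 44% of the stretch of the path in which the bonds change. The blind forecast that the transition state would be early does not hold: the two forming and breaking bonds have made 55% of their change in bond order at the transition state, on average: by that measure (under 40% early, over 60% late) it is central; where it lies on the way, in per cent of the stretch, is another measure.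

In what sequence do C6-S4 and C2-O3 change? The blind forecast that C6-S4 would change before C2-O3 along the path has the numbers leaning against it: they put C2-O3 ahead, though not by enough on every measure for a firm call. C6-S4 is half changed at 45% of the stretch of the path in which the bonds change, and C2-O3 is half changed at 36% of that stretch.

How high is the barrier? The calculation gives a 22.7 kcal/mol barrier in electronic energy above the minimum at the reactant end of the path at ωB97M-V/def2-TZVP//B3LYP-D3(BJ)/def2-SVP in the gas phase. Beside it stands a 21.5 kcal/mol barrier in electronic energy above the minimum at the reactant end of the path at B3LYP-D3(BJ)/def2-SVP in the gas phase. The blind forecast of 22.0 kcal/mol for the barrier in electronic energy above the minimum at the reactant end of the path at B3LYP-D3(BJ)/def2-SVP in the gas phase came out 0.5 kcal/mol too high, which counts as a hit.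

Next, the form of the profile as a whole. The blind forecast that the path would run in one stage holds: the path runs in one stage.

Then look again at C6-S4 and C2-O3, the two bonds drawn as forming and breaking. 99% into the stretch of the path in which the bonds change, the electronic energy at B3LYP-D3(BJ)/def2-SVP in the gas phase stands at 11.9 kcal/mol above the minimum at the reactant end of the path; C6-S4 is 1.90 Å long (bond order 0.74), C2-O3 is 2.91 Å long (0.03).

The point at 99% of that stretch is not the path's end: its energy stands 3.2 kcal/mol above the minimum at the product end of the path. The step has a reaction energy of 8.7 kcal/mol in electronic energy between the minima at the two ends of the path at B3LYP-D3(BJ)/def2-SVP in the gas phase. The forecaster's guess that the step would be clearly exothermic does not hold at this level. The def2-SVP basis is too small for the bonds of oxidised sulfur. This step's reaction energy is better taken from ωB97M-V/def2-TZVP, which on the same geometries gives +0.4 kcal/mol.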